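`O=S(=O)(c1ccccc1)[CH:2]=[N+:5]=[N-:3].CS[C:1]#[CH:8]`

A phenylsulfonyl group sits on C2 of the diazo compound `O=S(=O)(c1ccccc1)[CH:2]=[N+:5]=[N-:3]`: its sulfur is bonded directly to C2 and carries two oxygens and a phenyl ring, and C2 also bears one hydrogen. C2 is the carbon end of the chain C2, N5, N3, in which N5 carries the formal positive charge and N3 the formal negative charge. The alkyne `CS[C:1]#[CH:8]` bears a methylthio group on C1: a sulfur stands on that carbon and carries a methyl group. C8, the other alkyne carbon, bears one hydrogen. The reaction as drawn is `O=S(=O)(c1ccccc1)[CH:2]=[N+:5]=[N-:3].CS[C:1]#[CH:8]>>CS[C:1]1=[CH:8][N:3]=[N:5][C@@H:2]1S(=O)(=O)c1ccccc1`. As drawn, from left to right, this step is a 1,3-dipolar cycloaddition of a diazo compound to an alkyne.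

Two bonds form in this step, and none breaks. C2-C1 is a new bond, which joins the carbon bearing the phenylsulfonyl group to the carbon bearing the methylthio group. N3-C8 is a new bond, which joins the terminal nitrogen of the diazo compound to the alkyne carbon bearing the hydrogen. C2-N5 drops to a single bond. C1-C8 drops to a double bond. N3-N5 is drawn as a double bond in the diazo compound and again in the product, where N3 and N5 carry no formal charge. The product is a five-membered ring of three carbons and two nitrogens, running C1, C8, N3, N5, C2 and back to C1. In it C2 has four single bonds, to the sulfur, the hydrogen, N5 and C1, and is drawn as a stereocentre. C1 still bears the methylthio group and C8 still bears its hydrogen. The methylthio and phenylsulfonyl groups stand on the neighbouring ring atoms C1 and C2. The phenyl ring, the two sulfonyl oxygens and the methyl group keep their bonds as drawn. At the saddle point of this step the reacting atoms C1, C2, N3, N5 and C8 form a ring of five atoms.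

Counted from the complex of the two partners, the energies are electronic, at B3LYP-D3(BJ)/def2-SVP in the gas phase; how far a bond has come is measured by the share made of its change in Wiberg bond order from end to end of the path. The barrier comes to 18.6 kcal/mol, the reaction energy to -52.2 kcal/mol. At the saddle point C2-C1 measures 2.30 Å (bond order 0.28) and N3-C8 measures 2.24 Å (bond order 0.28). On the mean the two forming bonds have come 26% of their way at the saddle point; the 233 steps of its class computed alike show a median of 27%, eight of ten between 23% and 30%: this step lies inside that span. Halved at the median of their reaction energies, -44.0 kcal/mol, these steps show a median of 25% at the saddle points of the more downhill half and of 28% in the other half: in this class the bonds have come less far at the saddle points of the more downhill steps; this step is of the more downhill half. Its class beside two others computed alike, in the order of their median reaction energies; each gives that median and the median of how far the bonds have come at the saddle points: this step's own class, 233 steps: -44.0 kcal/mol, 27%; 120 steps of the kind a propargyl Claisen-type [3,3]-sigmatropic rearrangement to an allene: -24.9 kcal/mol, 38%; 508 steps of the kind a [1,5]-sigmatropic hydrogen shift: -3.4 kcal/mol, 49%. Within 4 points of the median of this step's class: there lie eight of ten or more of its steps, and so much a next step of the class has to allow for; less far the more downhill that next step is.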